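The 4-pyridyl member: `CO[C:9]1=[C:2](c2ccncc2)[CH2:8][C:4](=O)[O:5][CH2:6]1>>CO[C:9]([C:2](c1ccncc1)=[CH2:8])=[CH2:6].O=[C:4]=[O:5]`. The trimethylsiloxy member: `CO[C:9]1=[C:2](O[Si](C)(C)C)[CH2:8][C:4](=O)[O:5][CH2:6]1>>CO[C:9]([C:2](O[Si](C)(C)C)=[CH2:8])=[CH2:6].O=[C:4]=[O:5]`. The two reactions shown share their class: either one, taken from left to right as drawn, is a retro-hetero-Diels-Alder loss of carbon dioxide from a 3,6-dihydro-2-pyranone to a diene.

The single change between the two structures is the group on C2: a 4-pyridyl group in the 4-pyridyl member, a trimethylsiloxy group in the trimethylsiloxy member. The first is joined to C2 through a carbon of the pyridine ring, the second through its oxygen. On the left-hand side of each reaction stands one molecule, a ring of six atoms: C9, C2, C8, C4, O5 and C6. C9 carries a methoxy group and C4 a carbonyl oxygen. On the right-hand side stand two molecules. Carbon dioxide is made up of C4, O5 and the carbonyl oxygen; an open-chain diene holds C8, C2, C9 and C6 in one chain, with C8 and C6 as its methylene ends. The same bonds change in both reactions. C8-C4 breaks, and C6-O5 breaks. C8-C2 rises to a double bond, C9-C6 rises to a double bond, and O5-C4 rises to a double bond. C2-C9 drops to a single bond. The changed group sits directly on an atom whose bonds change, on both sides: C2 is a ring atom next to C8 on the left-hand side and an inner carbon of the diene on the right-hand side.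

Either member's reaction energy is a difference between the separate, relaxed molecules of the two sides: right-hand side less left-hand side; structures are not part of the comparison: reactants and products are the gas-phase ones in both media; the level B3LYP-D3(BJ)/def2-SVP and electronic energy are common to the four reaction energies; a difference of 1.0 kcal/mol or less is too close to call; above that, the lower reaction energy is the more negative or less positive one. For the reaction energy in the gas phase the calculation returns -0.9 kcal/mol for the 4-pyridyl member and -2.1 kcal/mol for the trimethylsiloxy member: the trimethylsiloxy member is lower in reaction energy by 1.2 kcal/mol. In a conductor-like polarizable continuum model of acetonitrile, 3.9 kcal/mol is computed as the reaction energy of the 4-pyridyl member, 0.5 kcal/mol as that of the trimethylsiloxy member: a difference of 3.4 kcal/mol, and the trimethylsiloxy member lies lower. The difference, the trimethylsiloxy member's reaction energy less the 4-pyridyl member's, is what a formal exchange would cost or give: the trimethylsiloxy member's reaction forwards together with the 4-pyridyl member's backwards. From the gas phase to the conductor-like model of acetonitrile, +4.8 kcal/mol is the shift of the 4-pyridyl member's reaction energy and +2.6 kcal/mol that of the trimethylsiloxy member's; with its sign, the difference is -1.2 kcal/mol before and -3.4 kcal/mol after the change, 2.2 kcal/mol apart. Within the class (300 counted pairs from 247 reactions), the median sizes are 3.2 kcal/mol for the shift of a reaction energy and 0.5 kcal/mol for the change of a difference; in eight pairs out of ten the change stays at 1.0 kcal/mol or less; a lower member is named in the gas phase in 215 pairs; in the conductor-like model of acetonitrile that member stays lower in 198, gives way in 1, and the call is too close in 16; this pair is part of that count. If a further pair from the class is to be judged, estimate the difference in the conductor-like model of acetonitrile by the one in the gas phase; eight times out of ten the two lie within 1.0 kcal/mol; of the 215 ranked pairs the ranking survives in 198; one reaction energy alone shifts by 3.2 kcal/mol in the median, at least double the 0.5 kcal/mol of a difference; what is measured is the change of medium, not the error of the continuum model. The rule, applied to this pair, misses by 2.2 kcal/mol, outside the 1.0 kcal/mol allowed; the trimethylsiloxy member stays the lower member, in the gas phase and in the conductor-like model of acetonitrile.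

How often such an estimate holds was counted on some computed cases of the class; for further cases it may hold less often.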